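Here is a rearrangement to work out by hand: `CCN[C-:3]=[O+:1][CH3:5]>>CCN[C:3](=[O:1])[CH3:5]`. How high is the barrier above the reactant, and is the transition state early, central or late? Give the answer in the following convention. The data set of Grambow, Pattanaik and Green reports no path followed down from this saddle point; it checked that the motion of the imaginary mode fits the bonds that change. The saddle point and the energies at B97-D3/def2-mSVP are the set's: enthalpies in the gas phase, each side as the set optimised it. Ours, at B3LYP-D3(BJ)/def2-SVP on the set's geometries, are the bond orders (Wiberg, IAO basis), the IAO charges and any energy named at that level. The direction told here is the opposite of the one that the set lists, and the barrier at the set's level is counted from the set's own energies of the saddle point and of the side told here as the reactant.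

Read the structures as drawn. In the reactant the methyl carbon C5 hangs on the oxygen O1, and O1 is bonded to C3, the carbon that carries the formal negative charge and the ethylamino nitrogen. In the product the same methyl group is bonded to C3, and O1 is the oxygen of an amide carbonyl group. Between the two pictures O1-C5 breaks and C3-C5 forms. The ethyl group and the nitrogen keep their bonds on both sides.

What shape does the saddle point have? The methyl carbon is held between two atoms that are themselves bonded, so the reacting atoms C3, O1 and C5 make a ring of three atoms.

How long are the two bonds to the methyl carbon there? For reference, the optimised structures have O1-C5 at 1.43 Å in the reactant and C3-C5 at 1.53 Å in the product. The saddle point shows lengths of 1.79 Å for O1-C5 and 1.87 Å for C3-C5 at the transition state.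

How far has each bond changed at the saddle point? By the bond orders, O1-C5 has made 54% of its change in bond order, and C3-C5 has made 53% of its change in bond order. On the position this gives: the transition state is central.

How high is the climb? The calculation finds a barrier above the reactant that comes to 44.8 kcal/mol.

What does the step give back on the product side? The computed balance is a reaction energy of -55.6 kcal/mol. For the back reaction this leaves a reverse barrier of 100.3 kcal/mol above the product.

The answer: a barrier of 44.8 kcal/mol above the reactant at B97-D3/def2-mSVP; a central transition state.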